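Two substituents stand out in the drawing of `O=[C:5]=[CH:4]F.FC(F)(F)C=[C:9]=[O:1]>>O=[C:5]1[C@H:4](F)/[C:9](=C/C(F)(F)F)[O:1]1`: a fluorine atom on C4 and a trifluoromethyl group on the carbon next to C9. As drawn, from left to right, this step is a [2+2] cycloaddition of two ketenes to a 4-alkylidene beta-lactone (the diketene type).

In `O=[C:5]=[CH:4]F` the central ketene carbon is C5, which carries a terminal oxygen and is doubly bonded to C4; C4 in turn bears one fluorine atom and one hydrogen atom. In `FC(F)(F)C=[C:9]=[O:1]` the central ketene carbon is C9, doubly bonded to O1 on one side and on the other to a carbon that bears one hydrogen atom and the trifluoromethyl group. The fluorine thus sits directly on a reacting atom, and the trifluoromethyl group sits one atom away from a reacting atom. Neither C5 nor C9 bears a hydrogen or a halogen atom.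

Four labelled atoms take part in the bond changes: C4 and C5 from the ketene that bears fluorine, C9 and O1 from the other ketene. Two bonds form between the ketenes: C4-C9, joining a carbon of each, and C5-O1, joining the central carbon of the first ketene to the oxygen of the second. C4-C5 drops to a single bond, and C9-O1 drops to a single bond. All atoms of both ketenes appear in `O=[C:5]1[O:1]/[C:9](=C\C(F)(F)F)[C@H:4]1F`, a single molecule with a four-membered ring of C5, C4, C9 and O1. The drawings fix the connectivity at the two ends of the step; where the saddle point stands between those ends is a matter for the calculation.

In the product, the terminal oxygen on C5 stays outside the ring as a carbonyl oxygen, and O1 is the ring oxygen between C9 and C5. C9 keeps a double bond to the carbon that bears the trifluoromethyl group, and that double bond lies outside the ring and is drawn with a defined geometry. C4 is drawn as a stereocentre, with fluorine, hydrogen, C5 and C9 around it.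

How far a bond has come means the share that it has made of its change in Wiberg bond order between the path's two ends; energies are electronic, at B3LYP-D3(BJ)/def2-SVP, in the gas phase, counted from the complex of the two partners. This step's barrier is 15.2 kcal/mol and its reaction energy -31.3 kcal/mol. At the saddle point C4-C9 measures 1.84 Å (bond order 0.50) and C5-O1 measures 2.56 Å (bond order 0.11). At the saddle point the two forming bonds have come 31% of their way on the mean; its class, 251 steps computed alike, has a median of 33%, with eight of ten from 26% to 44%: this step lies inside that span. Halved at the median of their reaction energies, -30.8 kcal/mol, these steps show a median of 28% at the saddle points of the more downhill half and of 39% in the other half: in this class the bonds have come less far at the saddle points of the more downhill steps; this step is of the more downhill half. Beside two other classes computed alike, from the most downhill on, each with its median reaction energy and the median of how far the bonds have come at its saddle points: 120 steps of the kind a 1,3-dipolar cycloaddition of an azomethine imine to an alkene: -37.5 kcal/mol, 31%; this step's own class, 251 steps: -30.8 kcal/mol, 33%; 32 steps of the kind a [2+2] cycloreversion of a cyclobutanone to a ketene and an alkene: +22.7 kcal/mol, 52%. In 97 of every 100 steps of this step's class the bond that stands in C4-C9's place is further along at the saddle point than the one in C5-O1's, in 0 the other way round; in 3 the two are level or no call can be made; in this step C4-C9 is the further along. A next step of this step's class has 11 points to allow for around the class's median: eight of ten or more of its steps keep within that; less far the more downhill that next step is.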